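Two molecules meet here. The diene `CS(=O)(=O)/[CH:2]=[CH:5]/[CH:1]=[CH2:4]` is a chain of four carbons, C2, C5, C1 and C4, with double bonds at C2-C5 and C1-C4. A methylsulfonyl group stands on C2, and C4 is a methylene end. The alkene `NC(=O)[CH:8]=[CH2:7]` has two reacting carbons: C8 carries the amide group and C7 is a methylene end. Both groups stand directly on reacting atoms, while C5 and C1 in the middle of the diene bear only hydrogen.

Which bonds can form? Each end of the diene must bond to one end of the alkene, and there are two ways to pair them. In the meta pairing C4-C8 forms and C2-C7 forms, with C7 lying between the two carbons that bear the groups. In the ortho pairing C4-C7 forms and C2-C8 forms, and the two carbons that bear the groups become neighbours. In both pairings C1-C5 rises to a double bond, while C4-C1, C5-C2 and C7-C8 each drop to a single bond. The reacting atoms form a ring of six atoms at the transition state, with the diene s-cis. Each pairing goes by two names, endo and exo, which gives four paths: endo meta, exo meta, endo ortho and exo ortho.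

What should decide among them? The forecaster reasoned that the ortho pairing would leave the forming C2-C8 bond flanked by the methylsulfonyl group and the amide carbonyl. It thought that both groups would delocalize electron density at the two ends of that bond. The forecaster argued that the meta pairing would put these groups on atoms left unlinked, and that its transition states would lose this advantage. The forecaster expected that both ortho paths would lie below both meta paths. It reasoned that the amide carbonyl would gain a small contact with the pi system of the diene in the endo arrangement. The forecaster expected that endo would edge out exo in each pairing.

The level is ωB97M-V/def2-TZVP//B3LYP-D3(BJ)/def2-SVP in the gas phase and the energies are given in electronic energy, unless something else is named; a barrier is counted from the separated molecules. As to the four barriers, the blind forecast that the barriers would rise in the order the endo ortho path, the exo ortho path, the endo meta path and the exo meta path does not hold: in rising order of the barrier in electronic energy above the separated molecules at ωB97M-V/def2-TZVP//B3LYP-D3(BJ)/def2-SVP in the gas phase: the endo ortho path, 11.9 kcal/mol, and the exo ortho path, 12.7 kcal/mol, about the same; the exo meta path, 15.5 kcal/mol; the endo meta path, 18.0 kcal/mol.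

Can the two ortho paths be told apart? The barrier in electronic energy above the separated molecules at ωB97M-V/def2-TZVP//B3LYP-D3(BJ)/def2-SVP in the gas phase of the endo ortho path and that of the exo ortho path lie 0.8 kcal/mol apart, which counts as about the same. The endo ortho path and the exo ortho path lie too close to name a winner.

And the meta paths? The barrier in electronic energy above the separated molecules at ωB97M-V/def2-TZVP//B3LYP-D3(BJ)/def2-SVP in the gas phase of the endo ortho path lies 3.6 kcal/mol below that of the exo meta path, and the barrier in electronic energy above the separated molecules at ωB97M-V/def2-TZVP//B3LYP-D3(BJ)/def2-SVP in the gas phase of the endo ortho path lies 6.1 kcal/mol below that of the endo meta path.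

The bond orders are of Wiberg's kind, in the IAO basis, at B3LYP-D3(BJ)/def2-SVP. What do they say of the forming bonds in the meta pairing, C4-C8 and C2-C7? C4-C8 stands at 30% of its change in bond order at the transition state of the endo meta path, and C2-C7 stands at 39% of its change in bond order. C4-C8 stands at 31% of its change in bond order at the transition state of the exo meta path, and C2-C7 stands at 40% of its change in bond order.

And in the ortho pairing, where C4-C7 and C2-C8 are the forming bonds? C4-C7 stands at 43% of its change in bond order at the transition state of the endo ortho path, and C2-C8 stands at 28% of its change in bond order. C4-C7 stands at 45% of its change in bond order at the transition state of the exo ortho path, and C2-C8 stands at 28% of its change in bond order.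

Where do the saddle points stand on their paths? The transition state is early in all four paths.

How evenly do the two forming bonds share the change? In rising order of the synchronicity at the transition state: the exo ortho path, 0.78, and the endo ortho path, 0.79, about the same; the endo meta path, 0.86, and the exo meta path, 0.87, about the same.

What does the level of the geometries give for the same four saddle points? The meta pairing shows a barrier on the endo meta path of 10.1 kcal/mol in electronic energy above the separated molecules at B3LYP-D3(BJ)/def2-SVP in the gas phase. That pairing also shows a barrier on the exo meta path of 7.2 kcal/mol in electronic energy above the separated molecules at B3LYP-D3(BJ)/def2-SVP in the gas phase. The ortho pairing shows a barrier on the endo ortho path of 0.9 kcal/mol in electronic energy above the separated molecules at B3LYP-D3(BJ)/def2-SVP in the gas phase. It also shows a barrier on the exo ortho path of 1.8 kcal/mol in electronic energy above the separated molecules at B3LYP-D3(BJ)/def2-SVP in the gas phase.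

What remains is the far side of each saddle point, where the new ring is closed. The product `CS(=O)(=O)[C@@H]1C=CC[C@H](C(N)=O)C1` comes with a reaction energy on the endo meta path of -47.2 kcal/mol in electronic energy between the separate, relaxed molecules of the two sides at ωB97M-V/def2-TZVP//B3LYP-D3(BJ)/def2-SVP in the gas phase. The product `CS(=O)(=O)[C@H]1C=CC[C@H](C(N)=O)C1` comes with a reaction energy on the exo meta path of -49.8 kcal/mol in electronic energy between the separate, relaxed molecules of the two sides at ωB97M-V/def2-TZVP//B3LYP-D3(BJ)/def2-SVP in the gas phase. The product `CS(=O)(=O)[C@@H]1C=CCC[C@@H]1C(N)=O` comes with a reaction energy on the endo ortho path of -48.5 kcal/mol in electronic energy between the separate, relaxed molecules of the two sides at ωB97M-V/def2-TZVP//B3LYP-D3(BJ)/def2-SVP in the gas phase. The product `CS(=O)(=O)[C@H]1C=CCC[C@@H]1C(N)=O` comes with a reaction energy on the exo ortho path of -49.1 kcal/mol in electronic energy between the separate, relaxed molecules of the two sides at ωB97M-V/def2-TZVP//B3LYP-D3(BJ)/def2-SVP in the gas phase.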